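`CC[S@:9](=O)c1cc(F)cc(F)c1.C[C:6](=[O:5])[O:4][OH:3]`

The sulfur S9 in `CC[S@:9](=O)c1cc(F)cc(F)c1` carries an ethyl group through its methylene carbon, one oxygen, and a benzene ring whose two fluorines stand meta to the sulfur, with hydrogens on both ring carbons next to the carbon bonded to S9. The other partner, `C[C:6](=[O:5])[O:4][OH:3]`, has a methyl group on C6, a double bond from C6 to O5, a single bond from C6 to O4, and then the peroxide link from O4 to O3, with H3 on the outer oxygen O3. Drawn in full, the step is `CC[S@:9](=O)c1cc(F)cc(F)c1.C[C:6](=[O:5])[O:4][OH:3]>>CC[S@:9](=O)(c1cc(F)cc(F)c1)=[O:3].C[C:6]([OH:5])=[O:4]`. As drawn, from left to right, this step is an oxidation of a sulfoxide to a sulfone by a peracid. The barrier is computed for the neutral sulfoxide and the neutral peracid in the gas phase, so it gives no rate, and this step alone does not show how a sulfoxide compares with its sulfide. O3 is the atom that passes across to sulfur: S9-O3 forms and O3-O4 breaks. The hydrogen on O3 moves to the carbonyl oxygen of the peracid: O3-H3 breaks and H3-O5 forms. Within the acid part, C6-O5 drops to a single bond and O4-C6 rises to a double bond. S9 now bears two oxygens, and C6 bears the carbonyl oxygen O4 and the hydroxyl oxygen O5 of acetic acid. Both barriers are electronic energies in the gas phase, counted from the separated molecules, on geometries from B3LYP-D3(BJ)/def2-SVP. At B3LYP/def2-SVP this step's barrier is 11.2 kcal/mol, at B3LYP-D3(BJ)/def2-SVP 6.7 kcal/mol: a move by -4.5 kcal/mol. Eight of ten of the 44 steps of its class computed alike show a move between -5.2 kcal/mol and -3.3 kcal/mol, with a median of -4.5 kcal/mol: this step lies inside that span. Add the class's median to a barrier at B3LYP/def2-SVP: in eight of ten or more of these steps the sum lay within 1.2 kcal/mol of the barrier at B3LYP-D3(BJ)/def2-SVP; on a next step of the class allow for as much. Left as it stands, this step's 11.2 kcal/mol at B3LYP/def2-SVP lies 4.5 kcal/mol from its barrier at B3LYP-D3(BJ)/def2-SVP; adding the median gives 6.7 kcal/mol and leaves 0.0 kcal/mol: within the allowance. This step is itself among the 44 steps counted.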